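What barrier does this step have, and what do I allow for on a next step of its kind?

Start from the drawing, `[BH3-:5][NH3+:6].c1cncc([C:3](C2CC2)=[O:7])c1>>[BH2:5][NH2:6].c1cncc([C@H:3](C2CC2)[OH:7])c1`. The carbonyl carbon C3 carries O7, a cyclopropyl ring and a pyridine ring, and one ring carbon stands between its point of attachment and the ring nitrogen. C3 bears no hydrogen. In the other molecule, B5 and N6 are bonded to each other, and each bears three hydrogens; B5 has a formal negative charge and N6 a formal positive one.

As drawn, from left to right, this step is a transfer of two hydrogens from an amine borane to a carbonyl group.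

Of the hydrogens on the two reacting ends, H5 stands on B5 and H6 on N6. Two bonds break, B5-H5 and H6-N6. Two bonds form: H5 goes to C3 and H6 goes to O7, giving H5-C3 and H6-O7. C3-O7 drops to a single bond. What is new in the products is an alcohol, with C3 a stereocentre bearing H5 and O7 bearing the former H6, and a partner in which B5 and N6 each bear two hydrogens and carry no formal charge.

Barriers from the separated molecules, in electronic energy, in the gas phase, on geometries optimised at B3LYP-D3(BJ)/def2-SVP. From B3LYP-D3(BJ)/def2-SVP to B3LYP-D3(BJ)/def2-TZVP this step's barrier goes from 3.4 kcal/mol to 7.1 kcal/mol: by +3.7 kcal/mol. In its class 63 steps are computed alike, median move +3.7 kcal/mol; eight of ten are found in the span from +3.2 kcal/mol to +4.5 kcal/mol: this step lies inside that span. What to allow for on a next step of this class computed alike: 0.8 kcal/mol around the barrier at B3LYP-D3(BJ)/def2-SVP with the class's median added, as in eight of ten or more of these steps. Left as it stands, this step's 3.4 kcal/mol at B3LYP-D3(BJ)/def2-SVP lies 3.7 kcal/mol from its barrier at B3LYP-D3(BJ)/def2-TZVP; the sum comes to 7.1 kcal/mol with the median, 0.0 kcal/mol away: within the allowance. The 63 steps counted include this step.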